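Bonds to keep track of in `C/C(CC#N)=[C:6]1\[CH2:2][C:8](=O)[O:7]1>>CC(CC#N)=[C:6]=[O:7].O=[C:8]=[CH2:2]`: C2-C6 breaks, C8-O7 breaks, C2-C8 rises to a double bond and O7-C6 rises to a double bond. All four pairs are already bonded on the left. The count is two bonds breaking and two gaining double-bond character. The step drawn here, read from left to right, is a [2+2] cycloreversion of a 4-alkylidene beta-lactone to two ketenes.

Now the reactant, `C/C(CC#N)=[C:6]1\[CH2:2][C:8](=O)[O:7]1`. It has one ring, and that ring is four-membered. Going round it: C6, C2, C8, O7, and back to C6. Each ring bond is one of the four on my list, so the whole ring takes part and each of its bonds changes.

What sits on each ring atom, as drawn. C2 is a methylene carbon, with two hydrogens and no other group. C8 is the lactone carbonyl carbon, and it carries an oxygen outside the ring; this oxygen has no label and stays on C8. O7 is the ring oxygen, bonded to C8 and C6. C6 carries the substituent: a double bond out of the ring to an unlabelled alkene carbon. That alkene carbon bears a methyl group and a cyanomethyl group. The cyano group stands at the end of the cyanomethyl arm, joined through its methylene carbon, and it is attached to none of the labelled atoms. Nothing in the molecule bears a formal charge.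

Cutting C2-C6 and C8-O7 leaves two fragments, and one molecule becomes two. The C6 and O7 pair leaves with the alkene carbon and its methyl and cyanomethyl groups. That gives `CC(CC#N)=[C:6]=[O:7]`, a ketene with C6 as its central carbon, double-bonded to O7 on one side and to the alkene carbon on the other. The C2 and C8 pair leaves with the carbonyl oxygen. That gives `O=[C:8]=[CH2:2]`, a ketene with C8 as its central carbon and C2 as a bare methylene end. All the substitution ends up on the ketene of C6.

At the saddle point, how far have C2-C6 and C8-O7 come, and how does that stand against the reaction energy?

How far a bond has come means the share that it has made of its change in Wiberg bond order between the path's two ends; energies are electronic, at B3LYP-D3(BJ)/def2-SVP, in the gas phase, counted from the minimum at the reactant end of the path. The step has a barrier of 48.6 kcal/mol and a reaction energy of +26.0 kcal/mol. The saddle point in numbers: C2-C6 1.64 Å (bond order 0.73) and C8-O7 2.46 Å (bond order 0.14). The 53 steps of its class, computed alike, have a median of 57% for how far the two breaking bonds have come at the saddle point, and eight of ten lie between 54% and 62%; here it is 57% on the mean: this step lies inside that span. Of these steps the half with a reaction energy of +24.5 kcal/mol or under has its saddle points at a median of 60%, the other half at 56%: in this class the bonds have come further at the saddle points of the less uphill steps; this step is of the more uphill half. Taken class by class, 154 classes computed alike: the classes' saddle points lie at a median of 26% in the third with the most downhill median reaction energies (-108.0 kcal/mol to -35.0 kcal/mol), 39% in the middle third, 51% in the third at the uphill end (-10.0 kcal/mol to +38.3 kcal/mol); this step's class, at +24.5 kcal/mol, belongs to the last third; for related steps textbooks know this direction, the more downhill the earlier the saddle point, as the Hammond postulate; inside this step's own class, as said, the halves do not show it. Over the steps of this step's class the bond in C2-C6's place is the further along at the saddle point in 0 of every 100, the one in C8-O7's place in 98; in 2 the two are level or no call can be made; in this step C8-O7 is the further along. In this step's class the bonds have come within 5 points of the class's median in eight of ten or more of the steps: so much to allow for on a next step of the class.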